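`[Pd+:3]<-1([CH2:2][CH2:6]c2cc(C)cc(c2C2C(=O)N3CCOCCN3C2=O)Br)<-[P:5](CC[P:1]1(C(C)C)C(C)C)(C(C)C)C(C)C`

On both sides of the step the same chelate stays on Pd3, with P1 and P5 joined by an ethane bridge and each carrying isopropyl groups, and the same aryl ring stays on C6, bearing a bromine, a methyl group and a five-membered diketo ring fused to a seven-membered ring that holds an oxygen. The step runs thus: `[Pd+:3]<-1([CH2:2][CH2:6]c2cc(C)cc(c2C2C(=O)N3CCOCCN3C2=O)Br)<-[P:5](CC[P:1]1(C(C)C)C(C)C)(C(C)C)C(C)C>>[PdH+:3]<-1<-2(<-[CH2:2]=[CH:6]2c2c(C3C(=O)N4N(C3=O)CCOCC4)c(Br)cc(c2)C)<-[P:5](C(C)C)(C(C)C)CC[P:1]1(C(C)C)C(C)C`. The step is the loss of a beta hydrogen from a cationic palladium alkyl to the metal. By the drawing, Pd3-H6 forms, and C6-H6 breaks; C6 joins Pd3 as part of the bound alkene. At the start Pd3 holds bis(diisopropylphosphino)ethane. Though it is not drawn, at the start H6 and C6 are already held by Pd3, an agostic contact. Coordinates and energies come from a neural network potential, OrbMol v2. The complex bears a single positive charge overall, and no counterion was included.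

A blind forecast, given the structures, the kind of step and a remark on the starting form but no number, took the start to be far along the path already, with C6-H6 stretched and Pd3-H6 partly formed. No ligand had to leave and no site had to open, so the forecaster pictured a short transfer of H6 over a small barrier, helped by the pull of the electron-poor cationic centre on C6-H6 and by the aryl ring, which could carry the slight positive charge building at C6. The rigid chelate was thought to keep the reacting core planar, with only modest crowding from its isopropyl groups. The end looked less comfortable to the forecaster: H6 would sit opposite P1, two strong donors facing each other, and the groups on the ring would turn it out of the alkene plane and cost the alkene some overlap with it. The side-on hold of the alkene was thought to recover most of the lost bonding, leaving the end slightly uphill. From that the forecaster inferred a late saddle point only a little above the end, with Pd3-H6 almost a full hydride bond and C6-H6 well broken.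

The calculation follows. OrbMol v2 was fitted to ωB97M-V/def2-TZVPD; a small network taught at that level on like steps corrected the electronic energies. The electronic energies contain no zero-point energy, while a hydrogen moves in this step. The measure is gas-phase electronic energy, from the starting minimum, where nothing else is named. The calculation returns a climb of 8.4 kcal/mol in electronic energy to the saddle point and a free energy barrier of 8.0 kcal/mol at 298 K and one atmosphere (Grimme's treatment of low modes). A single initial conformer underlies the barrier. For the barrier in electronic energy the guess came to 4.5 kcal/mol, 3.9 kcal/mol too low. The end lies 3.4 kcal/mol below the start in electronic energy; in free energy at 298 K, end minus start is -4.4 kcal/mol. Thermal terms come from the potential without the correction. The guess for the end minus the start in electronic energy, 2.5 kcal/mol, proved 5.9 kcal/mol too high.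

The geometry of the reacting core comes next. In the first minimum C6-H6 is 1.14 Å, at the transition state 1.64 Å; in the first minimum Pd3-C6 is 2.43 Å, at the transition state 2.27 Å. At the saddle point Pd3-H6 is 1.60 Å, in the second minimum 1.57 Å. The guess of 1.60 Å for Pd3-H6 at the transition state met the computed value; the guess for C6-H6 in the transition structure, 1.55 Å, was 0.09 Å too short. The angle C6-H6-Pd3 is 89° in the transition structure and 63° in the second minimum. Pd3-C2 is 2.02 Å in the first minimum, 2.12 Å in the transition state and 2.31 Å in the second minimum; C2-C6 is 1.41 Å at the saddle point, against 1.51 Å in the first minimum and 1.36 Å in the second minimum. Pd3-P1 measures 2.34 Å at the saddle, against 2.25 Å in the first minimum and 2.40 Å in the second minimum; in the first minimum Pd3-P5 is 2.38 Å, at the transition state 2.33 Å, in the second minimum 2.26 Å.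

The final statements set the limits of the study. At the start C2 stands across Pd3 from P5, at the end the former H6 from P1, and no rearranged form was calculated. The earlier and later steps of the cycle were not computed.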